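In `CO[C:6](=[CH2:5])[CH2:4][O:8][C:9](SC)=[S:2]>>CO[C:6]([CH2:5][S:2][C:9](SC)=[O:8])=[CH2:4]`, S2-C5 forms. In the same step, O8-C4 breaks. The step drawn here, read from left to right, is a concerted [3,3] rearrangement of an O-allylic thiono compound to the S-allylic thiolo compound. The reactant is an open chain built around C6, which carries a methoxy group, a double bond to the methylene end C5 and a single bond to the methylene carbon C4. C4 bears O8, and O8 is joined to the thiocarbonyl carbon C9, which holds S2 by a double bond and also carries a methylthio group. Counting along the chain from S2 through C9, O8, C4 and C6 reaches C5, six atoms in all. C9-O8 rises to a double bond and S2-C9 drops to a single bond, giving a carbonyl carbon at C9 in the product; C4-C6 rises to a double bond and C6-C5 drops to a single bond, giving a methylene end at C4 and a methylene carbon at C5 that bears S2. At the saddle point the six reacting atoms form a ring in the boat form. On geometries from B3LYP-D3(BJ)/def2-SVP throughout: electronic energies in the gas phase, with barriers from the reactant at its lowest located minimum. Between B3LYP-D3(BJ)/def2-SVP and B3LYP-D3(BJ)/def2-TZVP this step's barrier moves by -0.7 kcal/mol: from 26.3 kcal/mol to 25.6 kcal/mol. The class's own record, 201 steps computed alike: a median move of -1.4 kcal/mol, eight of ten from -2.1 kcal/mol to -0.8 kcal/mol: this step lies over the upper end of that span. What carries over to a next step computed alike is the barrier at B3LYP-D3(BJ)/def2-SVP plus the class's median, with an allowance of 0.7 kcal/mol, as an estimate of the barrier at B3LYP-D3(BJ)/def2-TZVP: eight of ten or more of the counted steps lay inside. This step's own barriers, 26.3 kcal/mol at B3LYP-D3(BJ)/def2-SVP and 25.6 kcal/mol at B3LYP-D3(BJ)/def2-TZVP, differ by 0.7 kcal/mol; the class's median added gives a sum of 24.9 kcal/mol, 0.7 kcal/mol away: within the allowance; that allowance is the span's longer side from the median: a step can lie beyond the end nearer the median and within the allowance. The 201 steps counted include this step.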